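Let us begin with what the forecaster could see, and what it could not. It had the two drawn structures, `C=C(C)/[C:2](N)=[CH:5]/[OH:9]` and `[H]/[O+:9]=[C-:5]\[CH:2](N)C(=C)C`, the list of bonds that change, and the question. It had no number from any calculation.

What do the structures tell you? C5 carries the hydroxyl group and H5. C2 carries the amino group and the isopropenyl group. H5 moves from one carbon to its neighbour: C5-H5 breaks and C2-H5 forms. The three reacting atoms, C2, C5 and H5, make a ring of three at the saddle point. In the product C5 is drawn with only two neighbours, C2 and O9.

How did the forecaster get from there to a barrier? The forecaster reasoned that the step is the reverse of a carbene-to-alkene hydrogen migration, and that it should therefore cost a great deal of energy. It reasoned that the hydroxyl group on C5 would steady the carbene end through its lone pair. It thought that the amino and isopropenyl groups on C2 would steady the starting alkene, and that this help would be gone once C2 is saturated. The forecaster assumed a moderate barrier for the way back, so the forward barrier was expected to lie somewhat above the reaction energy.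

And the look of the transition state? The forecaster argued that so costly a migration should have a saddle point like the product. It expected H5 to bridge the two carbons but to stand closer to C2. Both distances were expected to exceed a normal carbon-hydrogen bond.

Now to the calculation, geometry before energy. The path has a single stage. At the saddle point the calculation places C2-H5 at 1.31 Å and C5-H5 at 1.39 Å at the transition state. The starting value for the breaking bond is a C5-H5 distance of 1.09 Å at the reactant end of the path, and the new bond ends at a C2-H5 distance of 1.11 Å at the product end of the path. The motion across the saddle has a single imaginary frequency of 1109i cm-1.

How far have the bonds changed there? A word on terms: by bond order is meant the Wiberg bond order in the IAO basis, by charge the IAO charge, at B3LYP-D3(BJ)/def2-SVP. The calculation gives a C2-H5 bond order of 0.47 at the transition state and a C5-H5 bond order of 0.39. On average, the two forming and breaking bonds have made 56% of their change in bond order on average.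

How high is the climb? The convention comes before the number: barriers are counted from the minimum at the reactant end of the path; unless something else is named they are given in electronic energy, in the gas phase, at ωB97M-V/def2-TZVP//B3LYP-D3(BJ)/def2-SVP. The calculation gives a barrier of 67.6 kcal/mol in electronic energy above the minimum at the reactant end of the path at ωB97M-V/def2-TZVP//B3LYP-D3(BJ)/def2-SVP in the gas phase.

Then the verdicts, one guess at a time. On the energy, the blind forecast of 68.0 kcal/mol for the barrier in electronic energy above the minimum at the reactant end of the path at ωB97M-V/def2-TZVP//B3LYP-D3(BJ)/def2-SVP in the gas phase came out 0.4 kcal/mol too high, which counts as a hit. On the forming bond, the blind forecast of 1.25 Å for C2-H5 at the transition state came out 0.06 Å too short, which counts as a hit. On the breaking bond, the forecast of 1.40 Å for C5-H5 came out 0.01 Å too long, which counts as a hit. On the place of the saddle point along the path, the blind forecast that the transition state would be late does not hold: the saddle point is central.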